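The forecaster could see the two drawn molecules, the list of bonds that change, and the level and medium at which a barrier was asked; it could see no energy, no length and no bond order from the calculation. The drawn reaction is `[H]/N=[CH:4]\[O:7]C.C[CH2:5]C>>[H]/N=[CH:4]\[CH:5](C)C.C[OH:7]`. In the naming used below, partner A is `C[CH2:5]C`, which bears H5 and C5, and partner B is `[H]/N=[CH:4]\[O:7]C`, which bears C4 and O7. Four bonds change in the one step. C5-C4 forms and H5-O7 forms, while C5-H5 breaks and C4-O7 breaks, and the four reacting atoms make a ring of four atoms at the transition state. The products are the imine `[H]/N=[CH:4]\[CH:5](C)C`, which carries the isopropyl group on C4, and methanol, `CO`.

The forecaster reasoned that an exchange of two single bonds within a ring of four atoms should be intrinsically costly, because the orbitals of the hydrogen and of the migrating groups could not overlap well with both neighbours at once. It thought that polarisation would help only a little: the oxygen could accept the hydrogen with some protonic character, and the imidate carbon should be open to attack by C5. The forecaster argued that the conjugation of the oxygen lone pair with the imine would be given up as the carbon-oxygen bond stretches, and that this cost would fall due ahead of the return from the new carbon-carbon bond. The forecaster assumed that the two sides of the reaction would lie close in energy. From all this the forecaster concluded that the barrier should be very high. It pictured the hydrogen roughly midway between carbon and oxygen, with the heavy-atom bonds expected to be partly made and partly broken, and it guessed a central transition state.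

Geometry comes ahead of energy. The hydrogen starts on carbon, and the optimised structures show a C5-H5 distance of 1.10 Å at the reactant end of the path and a C5-H5 distance of 1.34 Å at the transition state. The forecast of 1.45 Å for C5-H5 was 0.11 Å too long, which counts as a hit. On the oxygen side of the transfer, the saddle point has an H5-O7 distance of 1.29 Å, and the finished methanol has an H5-O7 distance of 0.97 Å at the product end of the path. For this second contact of the hydrogen, the blind forecast of 1.25 Å for H5-O7 at the transition state was 0.04 Å too short, which counts as a hit. The heavy atoms of the ring show a C5-C4 distance of 2.08 Å and a C4-O7 distance of 1.89 Å.

The next question is how far each bond has changed. A convention is needed for that: by bond order is meant the Wiberg bond order in the IAO basis, by charge the IAO charge, at B3LYP-D3(BJ)/def2-SVP. For the two forming bonds, C5-C4 stands at 35% of its change in bond order at the transition state, and H5-O7 stands at 36% of its change in bond order. For the two breaking bonds, C5-H5 stands at 60% of its change in bond order, and C4-O7 stands at 63% of its change in bond order. Over the whole ring, on average the four forming and breaking bonds stand at 49% of their change in bond order. The blind forecast that the transition state would be central holds: the saddle point is central.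

What remains is the height of the saddle point. Throughout, energies are given in electronic energy at ωB97M-V/def2-TZVP//B3LYP-D3(BJ)/def2-SVP in the gas phase, unless something else is named, and a barrier is counted from the separated molecules. Splitting the climb between the two molecules, the 24.5 kcal/mol of electronic energy to distort partner A, the 56.2 kcal/mol of electronic energy to distort partner B and the electronic interaction energy of 1.0 kcal/mol between them add up to the barrier of 81.7 kcal/mol in electronic energy above the separated molecules at B3LYP-D3(BJ)/def2-SVP in the gas phase. With the larger basis set, one functional yields a barrier of 88.2 kcal/mol in electronic energy above the separated molecules at M06-2X/def2-TZVP//B3LYP-D3(BJ)/def2-SVP in the gas phase. The reference functional arrives at a barrier of 87.7 kcal/mol in electronic energy above the separated molecules at ωB97M-V/def2-TZVP//B3LYP-D3(BJ)/def2-SVP in the gas phase. Set against that number, the blind forecast of 78.0 kcal/mol for the barrier in electronic energy above the separated molecules at ωB97M-V/def2-TZVP//B3LYP-D3(BJ)/def2-SVP in the gas phase was 9.7 kcal/mol too low.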